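Bonds in `CCCCCC[C@H]1OC(=O)[C@@H]2[C@H]1OC(=O)[C:4]2=[CH2:9].C[CH:8]C>>CCCCCC[C@H]1OC(=O)[C@@H]2[C@H]1OC(=O)[C:4]2[CH2:9][CH:8](C)C`: C9-C8 forms, and C9-C4 drops to a single bond. None breaks outright.

The drawing shows an addition of a carbon radical at the methylene end of an alkene that bears a carbonyl group.

Now the neighbours of the reacting atoms. C9 is the methylene carbon, with two hydrogens on it and C4 as its only carbon neighbour. C4 is a ring carbon of a five-membered lactone, and it carries the ring carbonyl carbon and a ring-fusion carbon. That lactone is fused to a second five-membered lactone, and the hexyl chain is attached to the second ring. C8 is the radical centre of the isopropyl radical, with two methyl groups and one hydrogen on it. In the product, C4 bears the unpaired electron, and C9 is a methylene group linking C4 to C8.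

Open points: how close are C9 and C8 in the transition state? How much has C9-C4 stretched there? What is the barrier, and where does the step land in energy?

The calculation puts the alkene unit at a C9-C4 distance of 1.32 Å in the path's first minimum. Between the partners, the geometry shows a C9-C8 separation of 2.40 Å in the transition state, next to a C9-C4 distance of 1.34 Å in the transition state. The two bonds then measure a C9-C8 distance of 1.55 Å at the product end of the path and a C9-C4 distance of 1.48 Å at the path's product end.

On to the energies: the zero is the complex of both partners, with gas-phase electronic energy.

The source of both energies and geometries is the neural network potential OrbMol v2.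

The addition of C8 to C9 has a 3.5 kcal/mol barrier. The step closes with a reaction energy of -27.8 kcal/mol from the first minimum to the last. Only one starting arrangement and conformer of the partners was followed. The potential mimics ωB97M-V with def2-TZVPD.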